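The bonds to be made and broken stand in the reaction as drawn, `COc1ccc2nccc(c2c1)[C@@H]([N:2](C)C)c1n(nnn1)C(C)(C)C.C[CH2:3][Br:7]>>c1cnc2ccc(OC)cc2c1[C@@H]([N+:2](C)([CH2:3]C)C)c1n(C(C)(C)C)nnn1.[Br-:7]`: N2-C3 forms and C3-Br7 breaks. In the reactants N2 bears three carbon groups and no formal charge, and C3 is the methylene carbon of the bromoethane, bonded to Br7. In the product N2 bears four carbon groups and a formal positive charge, and Br7 is a bromide ion.

The step is a substitution of halide by a tertiary amine.

How high is the saddle point between these two sides? Is that one number, or several? Each number belongs to a kind of energy and to a zero: which ones are on hand, and how far apart do they lie?

One convention comes first: energies are gas-phase electronic energy, counted from the separated molecules, unless said otherwise. Both geometries and energies are those of a neural network potential named OrbMol v2. The calculation gives the step a 25.7 kcal/mol barrier, in electronic energy, above the separate molecules. The barrier is that of a single starting conformer.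

What does the kind of energy do to that figure? Free energy is the next kind on hand, with its low modes treated after Grimme. That treatment places each vibration between an oscillator and a free rotor, the softer the vibration the closer to the rotor. The barrier counted from the separate molecules rises by 15.5 kcal/mol as free energy (low modes after Grimme, 298 K, 1 atm) is used instead of electronic energy. The step then carries a 41.2 kcal/mol barrier, in free energy, above the separate molecules.

From where is the barrier counted: from the isolated molecules, or from the minimum that the two partners form with each other? From the complex of both partners the electronic barrier is 7.5 kcal/mol higher than from the isolated molecules. With that second zero this step carries a 33.2 kcal/mol barrier, in electronic energy, above the complex of both partners. Beside it stands a 35.6 kcal/mol barrier, in free energy, above the complex of the two partners. The potential was trained to match ωB97M-V/def2-TZVPD.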